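In `C[S@:2](=[O:5])[CH2:9]/[CH:8]=[CH:1]/C(F)F>>C[S:2][O:5][C@H:1](C(F)F)[CH:8]=[CH2:9]`, the reacting sulfur S2 of the reactant bears a methyl group, the oxygen O5 and the methylene carbon C9, and its configuration is defined as drawn. C9 is bonded to C8, and C8 is double-bonded to C1, which bears a difluoromethyl group and one hydrogen. As drawn, from left to right, this step is a [2,3]-sigmatropic rearrangement of an allylic sulfoxide or selenoxide (the Mislow-Evans type). The reactant is an allylic sulfoxide with its alkene in the trans arrangement. The product is a sulfenate ester: O5 links the methylthio sulfur S2 to C1, and C1 now carries a vinyl group, made up of C8 and C9, beside the difluoromethyl group. C1 is a stereocentre in the product, with a defined configuration. New on the product side is the C1-O5 bond; the C9-S2 bond is gone. C8-C9 rises to a double bond, while C1-C8 and S2-O5 each drop to a single bond. The ring of the transition state has five atoms: S2, O5, C1, C8 and C9. The energies are electronic, in the gas phase; one set of geometries, optimised at B3LYP-D3(BJ)/def2-SVP, serves both levels; each reaction energy is taken between the reactant and the product, each at its lowest located minimum. This step's reaction energy reads -1.3 kcal/mol at M06-2X/def2-TZVP and 0.2 kcal/mol at ωB97M-V/def2-TZVP; that is a shift of +1.5 kcal/mol; the two levels give the reaction energy opposite signs. Among the 139 steps counted for this class, the shift has its median at +1.4 kcal/mol; 0.0 kcal/mol to +2.2 kcal/mol holds eight of ten; among those counted, this step lies inside that span. For a further step of this class, the class's rule gives its reaction energy at ωB97M-V/def2-TZVP as the one at M06-2X/def2-TZVP plus 1.4 kcal/mol, usually to within 1.4 kcal/mol, that span's farthest reach from its median; that margin is on the change of level alone. This step by the rule: -1.3 kcal/mol plus 1.4 kcal/mol comes to 0.1 kcal/mol, against 0.2 kcal/mol at ωB97M-V/def2-TZVP, 0.1 kcal/mol away, inside the margin.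

How often such an estimate holds was counted on some computed cases of the class; for further cases it may hold less often.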